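`COc1cccc([C:9]#[C:6][CH2:1][N+:3](C)(C)[O-:5])c1`

C9-O5 and C1-N3 are the bonds to be made and broken in `COc1cccc([C:9]#[C:6][CH2:1][N+:3](C)(C)[O-:5])c1>>COc1cccc([C:9](=[C:6]=[CH2:1])[O:5][N:3](C)C)c1`. As drawn, from left to right, this step is a [2,3] shift of propargylamine N-oxides to O-allenyl hydroxylamines.

The reactant is neutral overall and carries formal charges on two neighbouring atoms: N3 has the positive charge and O5, bonded to N3 alone, the negative one. N3 has four partners: O5, two methyl groups and the methylene carbon C1. C1 bears two hydrogens and is joined to C6, an alkyne carbon whose triple bond reaches C9. C9 is attached to a benzene ring, and that ring has a methoxy group meta to the attachment. The chain of reacting atoms runs from O5 through N3, C1 and C6 to C9, and the bond to be made joins its two ends.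

The product has no formal charges. C9-O5 is the new bond, and O5 bridges C9 and N3. C1-N3 is lost, which leaves N3 with three partners, O5 and the two methyl groups, and neither N3 nor O5 charged. C1 is now a methylene end whose one carbon partner is C6, and C6-C1 rises to a double bond. C9-C6, drawn as a triple bond in the reactant, is drawn as a double bond in the product. C6 bears no hydrogen and stands between these two double bonds. C9 has three partners: C6, O5 and the aryl ring.

All energies are electronic energies in the gas phase; one set of geometries, optimised at B3LYP-D3(BJ)/def2-SVP, serves both levels; by reaction energy is meant the difference between the reactant and the product, each at its lowest located minimum. The reaction energy of this step is -19.0 kcal/mol at B3LYP-D3(BJ)/def2-SVP, -12.7 kcal/mol at B3LYP-D3(BJ)/def2-TZVP: the reaction energy shifts by +6.3 kcal/mol. Among the 36 steps counted for this class, the median shift is +4.8 kcal/mol and eight of ten fall between +4.1 kcal/mol and +6.2 kcal/mol; this step is among those counted and lies over that span. Given a further step of the class, the class's rule gives that step's reaction energy at B3LYP-D3(BJ)/def2-TZVP as the one at B3LYP-D3(BJ)/def2-SVP plus 4.8 kcal/mol; 1.4 kcal/mol is the margin (how far that span reaches from its median); the margin is on the shift between the two levels alone, not on how accurate either level is. On this step: -19.0 kcal/mol plus 4.8 kcal/mol gives -14.2 kcal/mol, against -12.7 kcal/mol at B3LYP-D3(BJ)/def2-TZVP; the two values lie 1.5 kcal/mol apart, outside the margin; the rule aside, 6.3 kcal/mol separates the value at B3LYP-D3(BJ)/def2-SVP from the value at B3LYP-D3(BJ)/def2-TZVP.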